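Bonds to make and break in `C1CO[B:4]([CH2:7][CH:1]=[CH2:3])O1.FC(F)[CH:9]=[O:6]>>FC(F)[C@H:9]([CH2:3][CH:1]=[CH2:7])[O:6][B:4]1OCCO1`: C3-C9 forms, B4-O6 forms, C7-B4 breaks. So two bonds form and one breaks. Three others change their drawn order: C1-C7 rises to a double bond, C3-C1 drops to a single bond, and O6-C9 drops to a single bond.

Now the partners. In the boron partner, B4 sits in a five-membered ring with two oxygens and a two-carbon bridge, and its third bond goes to C7, the methylene carbon of an allyl chain. C7 is joined to C1, and C1 carries the terminal carbon C3 through the double bond. In the aldehyde, C9 bears a hydrogen and a difluoromethyl group and has its double bond to O6.

Trace the atoms across the arrow. O6 ends up on B4, so the boron has swapped a carbon for an oxygen: in the product, B4 has three oxygens around it, the two of the ring and O6. The five-membered ring comes through unchanged. Which carbon of the chain reaches C9? C3, the terminal alkene carbon of the reactant, which is now the methylene carbon on C9. C7, which held the boron, is now the terminal alkene carbon. So the allyl group is attached at the end that was not on boron. C9 ends with four different substituents, namely hydrogen, the difluoromethyl group, O6 and C3, and the product is drawn with one configuration there.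

How do these changes connect? Walk round the atoms: C3, C9, O6, B4, C7, C1 and back to C3. Each neighbouring pair in that walk is one of the changing bonds. At the saddle point the reacting atoms form a ring of six atoms, a chair. What remains is the height of that saddle point.

Energies are electronic, at B3LYP-D3(BJ)/def2-SVP; the barrier is counted from the complex of the two partners; each number in a solvent rests on single points at the gas-phase geometries and is set against the gas phase; 0.5 kcal/mol or less counts as about the same.

The calculation gives this step a barrier of 7.7 kcal/mol in the gas phase.

B4 keeps both of its ring oxygens in this step.

With the conductor-like model, acetonitrile lowers the barrier by 1.1 kcal/mol; toluene lowers it by 0.6 kcal/mol.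

With SMD, acetonitrile lowers the barrier by 0.9 kcal/mol; toluene lowers it by 0.3 kcal/mol: the second counts as about the same as in the gas phase.

The conductor-like model and SMD lie within 0.5 kcal/mol of each other in the barrier, for each solvent.

By charge is meant the IAO charge.

The labelled atoms as drawn are C1, C3 and C7 of the allyl chain, the boron B4, and C9 and O6 of the aldehyde; at them C3-C9 and B4-O6 form, C7-B4 breaks, C1-C7 rises to a double bond, C3-C1 drops to a single bond and O6-C9 drops to a single bond.

The labelled atoms bear 0.18 e less charge, whatever its sign, at the transition state than at the reactant end of the path.

Take 100 steps computed alike whose labelled atoms bear over 0.10 e less charge, signs aside, at the transition state: acetonitrile in the conductor-like model lowers the barrier in 31 of them, leaves it about the same in 37 and raises it in 32; this step is among the 31 with the lower barrier; in SMD acetonitrile lowers this step's barrier.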